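`[CH2:6]=[N+:2]=[N-:7].C[Si](C)(C)[C:5](C)=[CH2:9]>>C[Si](C)(C)[C@@:5]1(C)[CH2:6][N:2]=[N:7][CH2:9]1`

`[CH2:6]=[N+:2]=[N-:7].C[C:5]([N+](=O)[O-])=[CH2:9]>>C[C@@:5]1([N+](=O)[O-])[CH2:6][N:2]=[N:7][CH2:9]1`

Each of the two reactions drawn here, read from left to right, is a 1,3-dipolar cycloaddition of a diazo compound to an alkene.

Same in the trimethylsilyl member and the nitro member: the partner on the left is diazomethane, a chain of three atoms, C6, N2 and N7, with the formal plus charge on the central N2 and the formal minus charge on the terminal N7. The other partner in each is a terminal alkene with its double bond between C5 and C9. C9 is a bare methylene end; C5 carries a methyl group and one other group. Two bonds form in both members: C6-C5 and N7-C9. C6-N2 drops to a single bond, and C5-C9 drops to a single bond. The one change is that other group on C5: trimethylsilyl, bound through silicon, in the trimethylsilyl member; nitro, bound through its own nitrogen, in the nitro member. It sits directly on an atom that gains a bond. Each product is a ring of five atoms, running C5, C6, N2, N7, C9, with a double bond between the two ring nitrogens and no formal charge on either. In both products C5 is a ring carbon holding the methyl group and the varied group.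

At 1.0 kcal/mol or less a gap counts as too close to call; the two barriers have one kind of zero: the separated molecules; every barrier below is an electronic energy in the gas phase; each structure is the one optimised at B3LYP-D3(BJ)/def2-SVP, whatever the level of its energy.

For the trimethylsilyl member the barrier at B3LYP-D3(BJ)/def2-SVP is 12.9 kcal/mol, for the nitro member it is 9.6 kcal/mol, a gap of 3.3 kcal/mol with the nitro member as the lower.

At B3LYP-D3(BJ)/def2-TZVP one finds a barrier of 15.2 kcal/mol for the trimethylsilyl member and of 12.2 kcal/mol for the nitro member: the nitro member has the lower one, by 3.0 kcal/mol.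

Going from B3LYP-D3(BJ)/def2-SVP to B3LYP-D3(BJ)/def2-TZVP, the barrier of the trimethylsilyl member moves by +2.3 kcal/mol, that of the nitro member by +2.6 kcal/mol; taken as the nitro member's barrier less the trimethylsilyl member's, the gap is -3.3 kcal/mol at B3LYP-D3(BJ)/def2-SVP and -3.0 kcal/mol at B3LYP-D3(BJ)/def2-TZVP, a move of 0.3 kcal/mol.

Over 122 counted pairs, made of 139 reactions of this class, the median size of a barrier's move is 2.4 kcal/mol, that of a gap's move 0.3 kcal/mol; 0.6 kcal/mol or less holds for eight of ten gaps; among the 102 pairs with a called gap at B3LYP-D3(BJ)/def2-SVP the order is the same at B3LYP-D3(BJ)/def2-TZVP for 99, the other way round for none and too close to call for 3; the count holds this pair too.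

For a further pair of this class, the estimate of the gap at B3LYP-D3(BJ)/def2-TZVP is the gap at B3LYP-D3(BJ)/def2-SVP, to within 0.6 kcal/mol in eight cases of ten; a single barrier is another matter: its median move, 2.4 kcal/mol, is at least twice the gap's, 0.3 kcal/mol; these numbers are on the change of level alone, not on how true either level is.

Here the gap moves by 0.3 kcal/mol and so lies within the 0.6 kcal/mol that eight of ten keep; the nitro member has the lower barrier at B3LYP-D3(BJ)/def2-SVP and at B3LYP-D3(BJ)/def2-TZVP alike: the order holds.

How often such an estimate holds was counted on some computed cases of the class; for further cases it may hold less often.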